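`O=[S:8]1(=O)[CH2:5][CH:3]=[CH:1][C@H:2]1c1ccc(Br)cc1>>O=[S:8]=O.Brc1ccc(/[CH:2]=[CH:1]/[CH:3]=[CH2:5])cc1`

`O=[S:8]1(=O)[CH2:5][CH:3]=[CH:1][C@@H:2]1Cc1ccccc1>>O=[S:8]=O.c1ccc(C/[CH:2]=[CH:1]/[CH:3]=[CH2:5])cc1`

One class holds both reactions shown: taken from left to right as drawn, either one is a cheletropic loss of sulfur dioxide from a 3-sulfolene to a diene.

Same core in the 4-bromophenyl member and the benzyl member: on the left-hand side stands one molecule, a five-membered ring of S8, C5, C3, C1 and C2, with two oxygens on S8 and a double bond between C3 and C1. On the right-hand side stand two molecules: sulfur dioxide and an open-chain diene running C2, C1, C3, C5. Bond changes, once for both members: C5-S8 breaks and C2-S8 breaks, so the ring is gone and S8 with its two oxygens is a molecule of its own. C1-C2 rises to a double bond. C5-C3 rises to a double bond. C3-C1 drops to a single bond. Note for later: C5 ends as the bare methylene end of the diene.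

The one changed group is the one on C2. In the 4-bromophenyl member, the 4-bromophenyl group is bonded to C2 through a ring carbon, so on both sides it sits directly on an atom whose bonds change. In the benzyl member, the benzyl group is bonded to C2 through its methylene carbon: that carbon sits on C2 on both sides, and the phenyl ring is one atom away from C2.

Gas phase and electronic energy are common to the four reaction energies; lower means more negative or less positive, and a lower member is named only where the two differ by more than 1.0 kcal/mol; the four numbers rest on the structures optimised at B3LYP-D3(BJ)/def2-SVP; right-hand side less left-hand side, taken between the separate, relaxed molecules of the two sides: that is either member's reaction energy.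

At M06-2X/def2-TZVP, 12.1 kcal/mol is computed as the reaction energy of the 4-bromophenyl member, 15.8 kcal/mol as that of the benzyl member; the difference comes to 3.7 kcal/mol, and the lower value belongs to the 4-bromophenyl member.

At ωB97M-V/def2-TZVP the reaction energy of the 4-bromophenyl member is 13.6 kcal/mol and that of the benzyl member 16.4 kcal/mol, so that the 4-bromophenyl member lies 2.8 kcal/mol lower.

The difference, the benzyl member's reaction energy less the 4-bromophenyl member's, is what a formal exchange would cost or give: the benzyl member's reaction forwards together with the 4-bromophenyl member's backwards.

The step from M06-2X/def2-TZVP to ωB97M-V/def2-TZVP changes the reaction energy of the 4-bromophenyl member by +1.5 kcal/mol and that of the benzyl member by +0.6 kcal/mol: the difference goes from +3.7 kcal/mol to +2.8 kcal/mol, a change of 0.9 kcal/mol.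

The count for this class covers 397 pairs built from 293 reactions: the median shift of a reaction energy is 0.9 kcal/mol in size, the median change of a difference 0.2 kcal/mol; eight in ten differences change by 0.5 kcal/mol or less; 300 pairs can be ranked at M06-2X/def2-TZVP, and at ωB97M-V/def2-TZVP the ranking is unchanged in 285, reversed in none and lost, as too close, in 15; this pair is part of that count.

In the case of one more pair from this class, the difference at ωB97M-V/def2-TZVP can be put equal to the one at M06-2X/def2-TZVP, a rule that is off by 0.5 kcal/mol or less eight times out of ten; in 285 of the 300 ranked pairs the lower member stays the same; single reaction energies are shifted at least twice as much, 0.9 kcal/mol against 0.2 kcal/mol in the median; the accuracy of either level is not what these counts test.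

In this pair the difference changes by 0.9 kcal/mol, outside the rule's 0.5 kcal/mol; the 4-bromophenyl member stays the lower member, at M06-2X/def2-TZVP and at ωB97M-V/def2-TZVP.

How often such an estimate holds was counted on some computed cases of the class; for further cases it may hold less often.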